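`CC/[CH:5]=[N+:3](/C)[CH2-:4].C[C:2](C(F)(F)F)=[CH2:6]`

Let us begin with what both reactions share. One partner is the same in each, `CC/[CH:5]=[N+:3](/C)[CH2-:4]`, with N3 in the middle and C4 and C5 as its two ends. The other partner is an alkene with a methylene end, C6, and an inner carbon, C2, that carries a methyl group. We write out one of the two reactions in full: `CC/[CH:5]=[N+:3](/C)[CH2-:4].C[C:2](C(F)(F)F)=[CH2:6]>>CC[C@H:5]1[N:3](C)[CH2:4][CH2:6][C@:2]1(C)C(F)(F)F`. Two bonds form, C5-C2 and C4-C6, the double bonds C2-C6 and N3-C5 drop to single bonds, and a ring of five atoms closes.

Now the one thing we vary. C2 bears a trifluoromethyl group in `C[C:2](C(F)(F)F)=[CH2:6]` and a methoxy group in `CO[C:2](C)=[CH2:6]`. So the change sits directly on an atom that takes on a new bond, and one atom away from C6. What does this do to the barrier? Which of the two new bonds responds at the transition state, and does the end of the step respond too?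

For the energies, the level is ωB97M-V/def2-TZVP//B3LYP-D3(BJ)/def2-SVP in the gas phase, the energies are given in electronic energy and a barrier is counted from the separated molecules, unless something else is named. In the calculation, from the methoxy member to the trifluoromethyl member the barrier in electronic energy above the separated molecules at ωB97M-V/def2-TZVP//B3LYP-D3(BJ)/def2-SVP in the gas phase goes down by 11.2 kcal/mol, from 9.7 kcal/mol to -1.5 kcal/mol.

Let us put the two transition states side by side. In each, the reacting atoms form a ring of five atoms, and each is exo. Endo and exo go by the alkene's methyl group here, and not by its trifluoromethyl or ether group. We begin with C5-C2, the bond at the carbon that carries the varied group. How long is it? C5-C2 at the transition state of the trifluoromethyl member, 2.65 Å, is longer than that bond at the transition state of the methoxy member, 2.40 Å. We also want to know how far each bond has come, and here the bond orders are of Wiberg's kind, in the IAO basis, at B3LYP-D3(BJ)/def2-SVP. For this bond, the share of its change in bond order that C5-C2 has made at the transition state of the methoxy member, 26%, is larger than that at the transition state of the trifluoromethyl member, 17%.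

Now C4-C6, at the methylene end. C4-C6 at the transition state of the methoxy member, 2.49 Å, is longer than that bond at the transition state of the trifluoromethyl member, 2.44 Å, and the share of its change in bond order that C4-C6 has made at the transition state of the methoxy member, 26%, and that at the transition state of the trifluoromethyl member, 24%, are about the same.

What do we see inside each member? C5-C2 at the transition state of the methoxy member, 2.40 Å, is shorter than C4-C6, 2.49 Å, and C5-C2 and C4-C6 are about equally far along at the transition state of the methoxy member. On the other side of the board, C5-C2 at the transition state of the trifluoromethyl member, 2.65 Å, is longer than C4-C6, 2.44 Å. Where on the path do these saddle points stand? The transition state is early in both members.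

Where does the step end? The reaction energy in electronic energy between the separate, relaxed molecules of the two sides at ωB97M-V/def2-TZVP//B3LYP-D3(BJ)/def2-SVP in the gas phase for the trifluoromethyl member, -71.2 kcal/mol, is lower than that for the methoxy member, -64.8 kcal/mol.

Does the C5-C2 distance go along with the barrier here?

In this pair the lower barrier in electronic energy above the separated molecules at ωB97M-V/def2-TZVP//B3LYP-D3(BJ)/def2-SVP in the gas phase goes with the longer C5-C2 distance at the transition state.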